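A: The forecaster thought first of the sulfur in the ring and of how poor a carbon-sulfur double bond would be. The step as drawn is `CC(C)[C:6]1=[CH:9][CH2:7][S:5][CH:1]=[CH:2]1>>CC(C)/[C:6]([CH:9]=[CH2:7])=[CH:2]/[CH:1]=[S:5]`.

B: What stands where in that ring?

A: The six-membered ring runs C6, C9, C7, S5, C1, C2, with double bonds at C9-C6 and C2-C1 and an isopropyl group on C6. Sulfur is bonded to C7 and C1. C1, C2 and C9 carry one hydrogen each, and C7 carries two. As drawn, from left to right, this step is a six-electron ring opening of a 2H-thiopyran, in which the bond from sulfur to the saturated ring carbon breaks, to an open-chain thiocarbonyl compound with a cis middle double bond.

B: Which bonds does the drawing change?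

A: S5-C7 breaks. S5-C1, C7-C9 and C6-C2 each rise to a double bond, while C9-C6 and C2-C1 each drop to a single bond. C7 ends as a terminal methylene, and S5 stays bonded to C1 alone.

B: What did the forecaster make of the energy of that change?

A: It reasoned that a carbon-sulfur double bond is a poor bond next to a carbon-oxygen one. The forecaster concluded that the step should be endothermic.

B: And the saddle point?

A: The forecaster inferred that the transition state should lie toward the product side; it should be late.

B: What about the breaking bond at that point?

A: S5-C7 should be considerably stretched there. The forecaster pictured the sulfur lone pair and the carbon p orbital still overlapping enough to keep the cyclic conjugation going.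

B: And the height of the step?

A: The forecaster argued that the gain from the carbon-sulfur double bond would be small. It expected a barrier above that of the oxygen analogue.

B: Time for the calculation. How high is the step?

A: Unless the sentence names something else, read every energy as electronic energy at ωB97M-V/def2-TZVP on geometries from B3LYP-D3(BJ)/def2-SVP in the gas phase and every barrier as measured from the minimum at the reactant end of the path. The calculation arrives at a barrier of 31.2 kcal/mol at ωB97M-V/def2-TZVP//B3LYP-D3(BJ)/def2-SVP in the gas phase, in electronic energy, above the minimum at the reactant end of the path. The blind forecast of 32.0 kcal/mol for the barrier in electronic energy above the minimum at the reactant end of the path at ωB97M-V/def2-TZVP//B3LYP-D3(BJ)/def2-SVP in the gas phase lies 0.8 kcal/mol over the calculated value and counts as a hit.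

B: What lies at the far end of the path?

A: The open-chain end comes with a reaction energy of 26.5 kcal/mol at ωB97M-V/def2-TZVP//B3LYP-D3(BJ)/def2-SVP in the gas phase, in electronic energy, between the minima at the two ends of the path. The path has a single stage.

B: Back to the breaking bond. How long is it at the saddle point?

A: The ring starts with an S5-C7 distance of 1.84 Å at the reactant end of the path, and the optimised saddle point has an S5-C7 distance of 2.60 Å at the transition state. The forecast of 2.45 Å for S5-C7 is 0.15 Å shorter than the calculated value and counts as a hit.

B: What does the rest of the ring's bonding look like at that point?

A: Charges are IAO charges and bond orders are Wiberg bond orders in the IAO basis, at B3LYP-D3(BJ)/def2-SVP. Around sulfur the transition state has an S5-C7 bond order of 0.31 at the transition state and an S5-C1 bond order of 1.59. Along the carbon chain the same structure shows a C7-C9 bond order of 1.59 and a C6-C2 bond order of 1.44. The two bonds drawn double in the ring carry a C9-C6 bond order of 1.28 and a C2-C1 bond order of 1.35.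

B: And the charges on the two ends of the breaking bond?

A: On the sulfur end the path opens with a charge of 0.17 e on S5 at the reactant end of the path, and then comes a charge of -0.04 e on S5 at the transition state. The carbon end goes from a charge of -0.31 e on C7 at the reactant end of the path to a charge of -0.21 e on C7 at the transition state.

B: Where on the path, then, does the saddle point stand?

A: S5-C7 has made 75% of its change in bond order. The blind forecast that the transition state would be late holds: the transition state is late.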